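`CO/[CH:2]=[CH:8]/[CH:4]=[CH2:7].O=C[C:5](Cl)=[CH2:6]`

A methoxy group sits on C2, at one end of the carbon chain C2, C8, C4, C7, while a chlorine and a formyl group both sit on C5, next to the methylene end C6: `CO/[CH:2]=[CH:8]/[CH:4]=[CH2:7].O=C[C:5](Cl)=[CH2:6]>>CO[C@@H:2]1[CH:8]=[CH:4][CH2:7][C@:5](Cl)(C=O)[CH2:6]1`.

Which bonds change? Two bonds form, C7-C5 and C2-C6. C5-C6 drops to a single bond, C8-C2 drops to a single bond, C7-C4 drops to a single bond, and C4-C8 rises to a double bond. The product holds a six-membered ring. The step drawn here, read from left to right, is a Diels-Alder reaction.

What should the structures promise? The forecaster reasoned that the methoxy group on C2 would donate into the diene and that the formyl group on C5 would withdraw from the dienophile. The forecaster judged that this match should bring the barrier below that of an unactivated pair of partners. A quaternary carbon forming at C5 should raise it somewhat. The forecaster reasoned that exchanging two pi bonds for two sigma bonds in a new six-membered ring should be strongly downhill. The quaternary centre and the lost conjugation in the dienophile should trim that slightly.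

How high is the barrier? Unless something else is named, an energy here is an electronic energy at ωB97M-V/def2-TZVP on geometries from B3LYP-D3(BJ)/def2-SVP in the gas phase and a barrier is counted from the separated molecules. The calculation finds a 17.5 kcal/mol barrier at ωB97M-V/def2-TZVP//B3LYP-D3(BJ)/def2-SVP in the gas phase, in electronic energy, above the separated molecules. The blind forecast of 11.0 kcal/mol for the barrier in electronic energy above the separated molecules at ωB97M-V/def2-TZVP//B3LYP-D3(BJ)/def2-SVP in the gas phase proved 6.5 kcal/mol too low.

What becomes of this number as the kind of energy changes? With zero-point energy the saddle point stands at a 19.2 kcal/mol barrier at ωB97M-V/def2-TZVP//B3LYP-D3(BJ)/def2-SVP in the gas phase, in electronic energy with zero-point energy, above the separated molecules. Enthalpy gives an 18.4 kcal/mol barrier at ωB97M-V/def2-TZVP//B3LYP-D3(BJ)/def2-SVP in the gas phase, in enthalpy, above the separated molecules. Free energy brings a 32.6 kcal/mol barrier at ωB97M-V/def2-TZVP//B3LYP-D3(BJ)/def2-SVP in the gas phase, in free energy (harmonic, 1 atm), above the separated molecules. The treatment of low modes after Grimme gives each vibration an entropy between that of a harmonic oscillator and that of a free rotor, nearer the rotor the softer the vibration, while zero-point energy and enthalpy stay harmonic. Treated that way, the saddle point stands at a 33.1 kcal/mol barrier at ωB97M-V/def2-TZVP//B3LYP-D3(BJ)/def2-SVP in the gas phase, in free energy (low modes after Grimme, 1 atm), above the separated molecules. The standard state comes last: the harmonic count gives a 30.7 kcal/mol barrier at ωB97M-V/def2-TZVP//B3LYP-D3(BJ)/def2-SVP in the gas phase, in free energy (harmonic, 1 M), above the separated molecules, the Grimme count a 31.2 kcal/mol barrier at ωB97M-V/def2-TZVP//B3LYP-D3(BJ)/def2-SVP in the gas phase, in free energy (low modes after Grimme, 1 M), above the separated molecules.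

From where is the climb counted? All of these start from the separated molecules. The complex of the two partners offers a second zero. Here the saddle point shows a 20.5 kcal/mol barrier at ωB97M-V/def2-TZVP//B3LYP-D3(BJ)/def2-SVP in the gas phase, in electronic energy, above the complex of the two partners. In free energy this count comes to a 22.9 kcal/mol barrier at ωB97M-V/def2-TZVP//B3LYP-D3(BJ)/def2-SVP in the gas phase, in free energy (low modes after Grimme, 1 M), above the complex of the two partners. Counted from the complex of the two partners the barrier in electronic energy at B3LYP-D3(BJ)/def2-SVP in the gas phase is 5.2 kcal/mol higher than counted from the separated molecules. Keep basis-set superposition in mind: with a double-zeta basis, partners that sit close use each other's basis functions, so the complex and the saddle point both come out a few kcal/mol too low relative to the separated molecules.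

Where does the step lead? The path has a -35.7 kcal/mol reaction energy at ωB97M-V/def2-TZVP//B3LYP-D3(BJ)/def2-SVP in the gas phase, in electronic energy, between the minima at the two ends of the path. The same path has a -31.7 kcal/mol reaction energy at B3LYP-D3(BJ)/def2-SVP in the gas phase, in electronic energy, between the minima at the two ends of the path. The two sides have a -43.0 kcal/mol reaction energy at ωB97M-V/def2-TZVP//B3LYP-D3(BJ)/def2-SVP in the gas phase, in electronic energy, between the separate, relaxed molecules of the two sides. The blind forecast of -36.0 kcal/mol for the reaction energy in electronic energy between the separate, relaxed molecules of the two sides at ωB97M-V/def2-TZVP//B3LYP-D3(BJ)/def2-SVP in the gas phase proved 7.0 kcal/mol too high.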